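Question: for the addition of `[CH2:9]=[N+:6]=[N-:2]` to `[CH2:8]=[C:7](C)CC`, how does the computed barrier differ from one level of theory to another when the structures are kept as optimised?

Two new bonds are needed: C9-C8 forms between the methylene carbon of `[CH2:9]=[N+:6]=[N-:2]` and the methylene end of the alkene `CC[C:7](C)=[CH2:8]`, and N2-C7 forms between the terminal nitrogen and the alkene carbon that bears the methyl and the ethyl group. No bond is cut outright. As drawn, C9-N6 drops to a single bond, and C8-C7 drops to a single bond as well. The product `CC[C@:7]1(C)[N:2]=[N:6][CH2:9][CH2:8]1` is a ring of five members, in which C7 is a stereocentre. At the saddle point the reacting atoms C9, N6, N2, C7 and C8 form a ring of five atoms.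

The saddle point and the minima on both sides were optimised at B3LYP-D3(BJ)/def2-SVP in the gas phase; every other level enters as a single point on those structures. On the convention for what comes next: unless something else is named, an energy here is an electronic energy at B3LYP-D3(BJ)/def2-SVP in the gas phase, and a barrier is counted from the separated molecules.

What does each change of level do to the barrier? How high is the barrier at each of them? What does the ring closure return in energy?

The shifts come before the barriers, beginning with the level that shares its functional name with the geometry's own: going from B3LYP-D3(BJ)/def2-SVP to B3LYP/6-31G(d)//B3LYP-D3(BJ)/def2-SVP, in electronic energy in the gas phase, raises the barrier, counted from the separated molecules, by 4.4 kcal/mol (this shift includes the effect of dropping the dispersion correction). Next are the two levels of the second family. With the basis set of the geometry kept, going from B3LYP-D3(BJ)/def2-SVP to PBE0-D3(BJ)/def2-SVP//B3LYP-D3(BJ)/def2-SVP, in electronic energy in the gas phase, moves the barrier, counted from the separated molecules, by 0.5 kcal/mol, which counts as about the same. With the other basis set, going from B3LYP-D3(BJ)/def2-SVP to PBE0-D3(BJ)/def2-TZVP//B3LYP-D3(BJ)/def2-SVP, in electronic energy in the gas phase, raises the barrier, counted from the separated molecules, by 1.4 kcal/mol. Two range-separated levels remain. For one of them, going from B3LYP-D3(BJ)/def2-SVP to ωB97M-V/def2-TZVP//B3LYP-D3(BJ)/def2-SVP, in electronic energy in the gas phase, raises the barrier, counted from the separated molecules, by 4.0 kcal/mol. For the other, going from B3LYP-D3(BJ)/def2-SVP to ωB97X-D/def2-TZVP//B3LYP-D3(BJ)/def2-SVP, in electronic energy in the gas phase, raises the barrier, counted from the separated molecules, by 5.8 kcal/mol.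

Now the heights themselves: the barrier in electronic energy above the separated molecules in the gas phase, always with the saddle point and the minima on both sides as optimised at B3LYP-D3(BJ)/def2-SVP, comes to 14.2 kcal/mol at B3LYP-D3(BJ)/def2-SVP, 18.6 kcal/mol at B3LYP/6-31G(d), 13.7 kcal/mol at PBE0-D3(BJ)/def2-SVP, 15.5 kcal/mol at PBE0-D3(BJ)/def2-TZVP, 18.2 kcal/mol at ωB97M-V/def2-TZVP and 19.9 kcal/mol at ωB97X-D/def2-TZVP.

The reaction energies are taken in the same order of levels. The optimisation level yields a reaction energy of -35.0 kcal/mol in electronic energy between the separate, relaxed molecules of the two sides at B3LYP-D3(BJ)/def2-SVP in the gas phase. Its sibling has a reaction energy of -33.0 kcal/mol in electronic energy between the separate, relaxed molecules of the two sides at B3LYP/6-31G(d)//B3LYP-D3(BJ)/def2-SVP in the gas phase. The second family comes to a reaction energy of -43.0 kcal/mol in electronic energy between the separate, relaxed molecules of the two sides at PBE0-D3(BJ)/def2-SVP//B3LYP-D3(BJ)/def2-SVP in the gas phase. Its other member shows a reaction energy of -40.4 kcal/mol in electronic energy between the separate, relaxed molecules of the two sides at PBE0-D3(BJ)/def2-TZVP//B3LYP-D3(BJ)/def2-SVP in the gas phase. Then comes a reaction energy of -40.4 kcal/mol in electronic energy between the separate, relaxed molecules of the two sides at ωB97M-V/def2-TZVP//B3LYP-D3(BJ)/def2-SVP in the gas phase. The series closes with a reaction energy of -38.1 kcal/mol in electronic energy between the separate, relaxed molecules of the two sides at ωB97X-D/def2-TZVP//B3LYP-D3(BJ)/def2-SVP in the gas phase.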